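`O=[C:1]=[CH:6]F.FC(F)(F)[CH:3]=[O:4]>>O=[C:1]1[C@@H:6](F)[C@H:3](C(F)(F)F)[O:4]1`

`O=[C:1]=[CH:6]Br.FC(F)(F)[CH:3]=[O:4]>>O=[C:1]1[C@@H:6](Br)[C@H:3](C(F)(F)F)[O:4]1`

Each of the two reactions drawn here, read from left to right, is a [2+2] cycloaddition of a ketene with a carbonyl compound to a beta-lactone.

Same in both: the partner, an aldehyde whose carbonyl carbon C3 carries one hydrogen and a trifluoromethyl group, with O4 as its carbonyl oxygen. Same too: the ketene skeleton, where the central carbon C1 is double-bonded to its own oxygen and to the end carbon C6, and C6 carries one hydrogen. Two bonds form, C6-C3 and C1-O4. No bond breaks. C6-C1 drops to a single bond, and C3-O4 drops to a single bond. The oxygen on C1 stays double-bonded to C1 throughout the drawing.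

The one change is the halogen on C6: the fluoro member starts from fluoroketene, the bromo member from bromoketene. That group sits directly on a reacting atom, on the carbon that takes the new bond to C3, and one bond away from C1.

Each product is a beta-lactone, a four-membered ring of three carbons and one oxygen. The ring runs C1, C6, C3, O4 and back to C1. C1 is the ring carbonyl carbon, C6 holds hydrogen and the halogen, C3 holds hydrogen and the trifluoromethyl group. Both products are drawn with defined stereocentres at C6 and C3.

No structure is optimised anew for either level: the geometries are those of B3LYP-D3(BJ)/def2-SVP; the numbers compared are electronic energies in the gas phase; no lower barrier is named where the two lie within 1.0 kcal/mol; a barrier means, for both members, the height above the separated molecules.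

At B3LYP/def2-SVP the calculation gives 11.6 kcal/mol for the fluoro member and 18.3 kcal/mol for the bromo member; the gap is 6.7 kcal/mol, and the lower barrier is the fluoro member's.

At B3LYP-D3(BJ)/def2-SVP one finds a barrier of 7.3 kcal/mol for the fluoro member and of 13.3 kcal/mol for the bromo member: the two lie 6.0 kcal/mol apart, and the fluoro member has the lower barrier.

The barriers move by -4.3 kcal/mol for the fluoro member and by -5.0 kcal/mol for the bromo member between B3LYP/def2-SVP and B3LYP-D3(BJ)/def2-SVP; with its sign, as the bromo member's barrier less the fluoro member's, the gap reads +6.7 kcal/mol and then +6.0 kcal/mol: a move of 0.7 kcal/mol.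

With 461 pairs of 357 reactions of this class counted, by size, the median move is 5.6 kcal/mol for a barrier and 0.7 kcal/mol for a gap, and eight gaps of ten move by 1.4 kcal/mol or less; among the 356 pairs with a called gap at B3LYP/def2-SVP the order is the same at B3LYP-D3(BJ)/def2-SVP for 318, the other way round for 1 and too close to call for 37; this pair is among those counted.

Should a further pair of this class come up, the gap at B3LYP/def2-SVP carries over to B3LYP-D3(BJ)/def2-SVP as it is, within 1.4 kcal/mol in eight cases of ten; a barrier by itself moves by 5.6 kcal/mol in the median, at least twice as far as a gap (0.7 kcal/mol); these numbers are on the change of level alone, not on how true either level is.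

Here the gap moves by 0.7 kcal/mol and so lies within the 1.4 kcal/mol that eight of ten keep; the order of the two holds, with the fluoro member the lower at B3LYP/def2-SVP as at B3LYP-D3(BJ)/def2-SVP.

How often such an estimate holds was counted on some computed cases of the class; for further cases it may hold less often.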